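Four paths leave from the same two molecules, `F[C:3]([CH:2]=[CH2:1])=[CH2:9]` and `C/[N:5]=[CH:7]/C1OCCO1`, and they differ in which ends meet and in the name, endo or exo, that each goes by. The first molecule carries fluorine on C3 and has its two methylene ends at C1 and C9. The second has a carbon-nitrogen double bond, C7-N5, with a methyl group on N5 and, on C7, a five-membered ring holding two oxygen atoms.

One way of joining them is `F[C:3]([CH:2]=[CH2:1])=[CH2:9].C/[N:5]=[CH:7]/C1OCCO1>>C[N:5]1[CH2:9][C:3](F)=[CH:2][CH2:1][C@@H:7]1C1OCCO1`. On this way C1-C7 and C9-N5 form, C7-N5 drops to a single bond, C2-C3 rises to a double bond, and C1-C2 and C3-C9 drop to single bonds. The other way is `F[C:3]([CH:2]=[CH2:1])=[CH2:9].C/[N:5]=[CH:7]/C1OCCO1>>C[N:5]1[CH2:1][CH:2]=[C:3](F)[CH2:9][C@H:7]1C1OCCO1`. Here C9-C7 and C1-N5 form, C7-N5 drops to a single bond, C3-C2 rises to a double bond, and C9-C3 and C2-C1 drop to single bonds.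

Each way of joining has an endo and an exo path. The para connection gives `C[N:5]1[CH2:9][C:3](F)=[CH:2][CH2:1][C@@H:7]1C1OCCO1` on its endo path and `C[N:5]1[CH2:9][C:3](F)=[CH:2][CH2:1][C@H:7]1C1OCCO1` on its exo path. The meta connection gives `C[N:5]1[CH2:1][CH:2]=[C:3](F)[CH2:9][C@@H:7]1C1OCCO1` and `C[N:5]1[CH2:1][CH:2]=[C:3](F)[CH2:9][C@H:7]1C1OCCO1` in the same order, and within each pair the drawings differ at C7 alone. They are mirror images, and the hand drawn is arbitrary, since each path gives both enantiomers. How far have the two new bonds come at each transition state? How high is each barrier, and which connection and which name go with which height?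

For the progress of bond formation, the bond orders are of Wiberg's kind, in the IAO basis, at B3LYP-D3(BJ)/def2-SVP. In the calculation the reacting atoms form a ring of six atoms on each path, and the transition state is early in all four paths. Taking the paths in turn, the optimised saddle point shows lengths of 2.12 Å for C1-C7 and 2.14 Å for C9-N5 at the transition state of the endo para path, and on average the two forming bonds stand at 40% of their change in bond order. Next stand lengths of 2.31 Å for C9-C7 and 2.02 Å for C1-N5 at the transition state of the exo meta path, and on average the two forming bonds stand at 38% of their change in bond order. Then comes a structure with lengths of 2.15 Å for C9-C7 and 2.14 Å for C1-N5 at the transition state of the endo meta path, and on average the two forming bonds stand at 39% of their change in bond order. The remaining structure has lengths of 2.26 Å for C1-C7 and 2.05 Å for C9-N5 at the transition state of the exo para path, and on average the two forming bonds stand at 39% of their change in bond order.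

Now the energies. The setting, unless another is named: electronic energy, ωB97M-V/def2-TZVP//B3LYP-D3(BJ)/def2-SVP, the gas phase, with a barrier measured from the separated molecules. Across the four paths, in rising order of the barrier in electronic energy above the separated molecules at ωB97M-V/def2-TZVP//B3LYP-D3(BJ)/def2-SVP in the gas phase: the exo meta path, 21.0 kcal/mol; the exo para path, 23.1 kcal/mol; the endo meta path, 25.0 kcal/mol; the endo para path, 27.8 kcal/mol. Between the two exo paths, the exo meta path is favoured over the exo para path, of the paths computed, and the barrier in electronic energy above the separated molecules at ωB97M-V/def2-TZVP//B3LYP-D3(BJ)/def2-SVP in the gas phase of the exo meta path lies 2.1 kcal/mol below that of the exo para path. Within the meta connection, the barrier in electronic energy above the separated molecules at ωB97M-V/def2-TZVP//B3LYP-D3(BJ)/def2-SVP in the gas phase of the exo meta path lies 4.0 kcal/mol below that of the endo meta path. Across both the connection and the name, the barrier in electronic energy above the separated molecules at ωB97M-V/def2-TZVP//B3LYP-D3(BJ)/def2-SVP in the gas phase of the exo meta path lies 6.8 kcal/mol below that of the endo para path.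

What of the synchronicity at each saddle point? The calculation finds a synchronicity of 0.94 at the transition state of the endo para path and a synchronicity of 0.95 at the transition state of the endo meta path. The two exo structures show a synchronicity of 0.92 at the transition state of the exo para path and a synchronicity of 0.87 at the transition state of the exo meta path.

Then the product sides. The para connection comes to a reaction energy on the endo para path of -34.8 kcal/mol in electronic energy between the separate, relaxed molecules of the two sides at ωB97M-V/def2-TZVP//B3LYP-D3(BJ)/def2-SVP in the gas phase. Its exo partner shows a reaction energy on the exo para path of -34.8 kcal/mol in electronic energy between the separate, relaxed molecules of the two sides at ωB97M-V/def2-TZVP//B3LYP-D3(BJ)/def2-SVP in the gas phase. The meta connection comes to a reaction energy on the endo meta path of -35.8 kcal/mol in electronic energy between the separate, relaxed molecules of the two sides at ωB97M-V/def2-TZVP//B3LYP-D3(BJ)/def2-SVP in the gas phase. Its exo partner shows a reaction energy on the exo meta path of -35.8 kcal/mol in electronic energy between the separate, relaxed molecules of the two sides at ωB97M-V/def2-TZVP//B3LYP-D3(BJ)/def2-SVP in the gas phase.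

A further set of four barriers remains. The para connection has a 19.6 kcal/mol barrier in electronic energy above the separated molecules at B3LYP-D3(BJ)/def2-SVP in the gas phase on the endo para path. Its exo partner has a 14.8 kcal/mol barrier in electronic energy above the separated molecules at B3LYP-D3(BJ)/def2-SVP in the gas phase on the exo para path. The meta connection has a 17.2 kcal/mol barrier in electronic energy above the separated molecules at B3LYP-D3(BJ)/def2-SVP in the gas phase on the endo meta path. Its exo partner has a 12.9 kcal/mol barrier in electronic energy above the separated molecules at B3LYP-D3(BJ)/def2-SVP in the gas phase on the exo meta path.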